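The forecaster's first thought would be a six-membered ring of reacting atoms, and I start from the same place. I look at `N[C:6](=[CH2:7])[CH:4](N)[CH:8]=[CH2:3]`. C4 carries an amino group and sits between two alkene units. On one side is C8 with its methylene end C3. On the other side is C6, which has its own amino group and is double-bonded to C7. C7 holds H7. I count the ring: H7, C7, C6, C4, C8, C3. Six atoms. Good.

Now the bond changes. C3-H7 forms. H7-C7 breaks. C4-C6 breaks. That splits the molecule into `C/C=C\N` and `[CH:7]#[C:6]N`. In the drawings C6-C7 goes from double to triple, C3-C8 from double to single and C4-C8 from single to double. I commit to that map and move on.

What did the forecaster make of it? The forecaster reasoned that H7 leaves an alkene carbon and that the fragment left behind must become an alkyne. It reasoned that this should cost more than the usual hydrogen transfer from a saturated carbon. It expected the two amino groups to help somewhat, but it thought that they would not offset the cost. The forecaster expected a strongly endothermic step, and it guessed a barrier above that of ordinary pericyclic rearrangements. The forecaster argued that an uphill step should have a product-like transition state, so it expected a late one. For H7 it expected two almost equal distances to C3 and C7, tipped toward the product side, though the lengths it actually gave leave H7 slightly nearer C7, on the reactant side.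

Now the calculation. I begin with geometry. At the start I find H7-C7 at 1.09 Å at the reactant end of the path and C4-C6 at 1.53 Å. The saddle point shows 1.34 Å for C3-H7 and 1.42 Å for H7-C7 and 2.28 Å for C4-C6 at the transition state. For the two distances to the hydrogen, H7-C7 at the transition state, 1.42 Å, is longer than C3-H7, 1.34 Å.

Next I ask how far each bond has changed. A convention is needed: by bond order is meant the Wiberg bond order in the IAO basis, by charge the IAO charge, at B3LYP-D3(BJ)/def2-SVP. The calculation gives C3-H7 with a bond order of 0.51 at the transition state and H7-C7 with a bond order of 0.41. For the hydrogen transfer, at the transition state, H7-C7 and C3-H7 are about equally far along. For the carbon skeleton, C4-C6 stands at 70% of its change in bond order at the transition state. Over the whole set, on average the three forming and breaking bonds stand at 60% of their change in bond order. The calculation also gives a synchronicity of 0.92 at the transition state, and the path has a single stage. Does H7 change its charge on the way? I find H7 with a charge of 0.14 e at the reactant end of the path and then H7 with a charge of 0.14 e at the transition state.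

Now energy. One convention: energies are given in electronic energy at ωB97M-V/def2-TZVP//B3LYP-D3(BJ)/def2-SVP in the gas phase, unless something else is named, and a barrier is counted from the minimum at the reactant end of the path. The calculation gives a reaction energy of 31.8 kcal/mol in electronic energy between the minima at the two ends of the path at ωB97M-V/def2-TZVP//B3LYP-D3(BJ)/def2-SVP in the gas phase. For the climb, the same saddle point gives a barrier in electronic energy above the minimum at the reactant end of the path in the gas phase of 67.6 kcal/mol at B3LYP-D3(BJ)/def2-SVP, 71.8 kcal/mol at M06-2X/def2-TZVP and 74.4 kcal/mol at ωB97M-V/def2-TZVP.

I go through the guesses one at a time. On the forming bond to hydrogen: the blind forecast of 1.40 Å for C3-H7 at the transition state came out 0.06 Å too long, which counts as a hit. On the breaking bond to hydrogen: the forecast of 1.38 Å for H7-C7 came out 0.04 Å too short, which counts as a hit. On the place of the saddle point along the path: the blind forecast that the transition state would be late does not hold: the transition state is central. On the height of the climb: the blind forecast of 62.0 kcal/mol for the barrier in electronic energy above the minimum at the reactant end of the path at ωB97M-V/def2-TZVP//B3LYP-D3(BJ)/def2-SVP in the gas phase came out 12.4 kcal/mol too low.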